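`O=C[c:8]1[cH:5][n:6][cH:7][nH:1]1`

What has to be known before any number is trusted? The ring, to begin with. Five atoms carry all the change: N1, C7, N6, C5 and C8, and in the reactant `O=C[c:8]1[cH:5][n:6][cH:7][nH:1]1` they are joined in a cycle, with a formyl group on C8 and a hydrogen on N1. At the saddle point the reacting atoms form a ring of five atoms. In the product `[H]/[N:1]=[C:8](\C=O)[CH-:5][N+:6]#[CH:7]` the chain is open. C7-N1 breaks. C8-N1 rises to a double bond, and N1 keeps its hydrogen. N6-C7 is drawn as a triple bond in the product, N6 bears a formal positive charge and C5 a formal negative one. The formyl group is drawn the same on both sides.

How high is the saddle point for this opening, and how much does the answer depend on the level that is asked? A convention comes ahead of any energy: what follows is electronic energy at B3LYP-D3(BJ)/def2-SVP in the gas phase wherever nothing else is named, with each barrier counted from the minimum at the reactant end of the path. The saddle point and the minima on both sides were optimised at that level, and every other level is a single point on those structures. For the climb the calculation gives a barrier in electronic energy above the minimum at the reactant end of the path at B3LYP-D3(BJ)/def2-SVP in the gas phase that comes to 71.1 kcal/mol. Where does the path end? The calculation gives a 68.0 kcal/mol reaction energy in electronic energy between the minima at the two ends of the path at B3LYP-D3(BJ)/def2-SVP in the gas phase.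

What part of that barrier belongs to the dispersion term? With the term left out, the calculation gives a barrier in electronic energy above the minimum at the reactant end of the path at B3LYP/def2-SVP//B3LYP-D3(BJ)/def2-SVP in the gas phase that comes to 71.4 kcal/mol. Put as a shift, at B3LYP-D3(BJ)/def2-SVP, in electronic energy, the D3(BJ) dispersion term moves the barrier, counted from the minimum at the reactant end of the path, by 0.2 kcal/mol, which counts as about the same. The end of the path then comes with a 67.7 kcal/mol reaction energy in electronic energy between the minima at the two ends of the path at B3LYP/def2-SVP//B3LYP-D3(BJ)/def2-SVP in the gas phase.

What does the next level say of the same structures? The calculation gives a barrier in electronic energy above the minimum at the reactant end of the path at M06-2X/def2-TZVP//B3LYP-D3(BJ)/def2-SVP in the gas phase that comes to 76.4 kcal/mol. Against the level of the geometry, going from B3LYP-D3(BJ)/def2-SVP to M06-2X/def2-TZVP//B3LYP-D3(BJ)/def2-SVP, in electronic energy in the gas phase, raises the barrier, counted from the minimum at the reactant end of the path, by 5.3 kcal/mol. For the opened chain it gives a 72.8 kcal/mol reaction energy in electronic energy between the minima at the two ends of the path at M06-2X/def2-TZVP//B3LYP-D3(BJ)/def2-SVP in the gas phase.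

One level is still to be asked. Here the calculation gives a barrier in electronic energy above the minimum at the reactant end of the path at ωB97M-V/def2-TZVP//B3LYP-D3(BJ)/def2-SVP in the gas phase that comes to 75.8 kcal/mol, and a 73.6 kcal/mol reaction energy in electronic energy between the minima at the two ends of the path at ωB97M-V/def2-TZVP//B3LYP-D3(BJ)/def2-SVP in the gas phase. As for the shift, going from B3LYP-D3(BJ)/def2-SVP to ωB97M-V/def2-TZVP//B3LYP-D3(BJ)/def2-SVP, in electronic energy in the gas phase, raises the barrier, counted from the minimum at the reactant end of the path, by 4.7 kcal/mol.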